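`C/[CH:7]=[CH:9]\[CH:1]=[C:4](/C)O`

Let us start with the ring in which the bonds change: at the saddle point the reacting atoms C4, C1, C9 and C7 form a ring of four atoms. We draw the starting material, `C/[CH:7]=[CH:9]\[CH:1]=[C:4](/C)O`, as an open chain. C7 carries a methyl group and a hydrogen. C4, at the other end, carries a methyl group and the hydroxyl group. Between them stand C9 and C1, each with one hydrogen.

Now we read the change off the drawing. C4-C7 forms, and that new bond joins the two ends of the chain. C4-C1 drops to a single bond. C1-C9 rises to a double bond. C9-C7 drops to a single bond. What we get is `C[CH:7]1[CH:9]=[CH:1][C:4]1(C)O`, a carbocycle in which C4 still holds its methyl and hydroxyl groups and C7 its methyl group.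

So we have one new bond and three bonds that change their order, all in one step. The saddle point and the minima on both sides of it were optimised at B3LYP-D3(BJ)/def2-SVP; every other level we bring in is a single point on those same structures. Before any energy goes on the board we fix the convention: barriers are counted from the minimum at the reactant end of the path; unless something else is named they are given in electronic energy, in the gas phase, at B3LYP-D3(BJ)/def2-SVP.

What do we want to know? How high is the barrier for this closure, and how does the number differ as we go through the levels we have at hand? What does the dispersion term do to it?

We take the dispersion term to begin with, staying with the small basis set: at B3LYP-D3(BJ)/def2-SVP, in electronic energy, the D3(BJ) dispersion term moves the barrier, counted from the minimum at the reactant end of the path, by 0.8 kcal/mol, which counts as about the same.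

Next we leave that basis set and take the two other levels in turn. For one of them the calculation says that going from B3LYP-D3(BJ)/def2-SVP to M06-2X/def2-TZVP//B3LYP-D3(BJ)/def2-SVP, in electronic energy in the gas phase, raises the barrier, counted from the minimum at the reactant end of the path, by 2.5 kcal/mol. For the other we find that going from B3LYP-D3(BJ)/def2-SVP to ωB97M-V/def2-TZVP//B3LYP-D3(BJ)/def2-SVP, in electronic energy in the gas phase, moves the barrier, counted from the minimum at the reactant end of the path, by 0.7 kcal/mol, which counts as about the same.

With the shifts on the board we write the barriers themselves beside them, in the same order of levels: keeping the structures of the saddle point and of the minima on both sides as B3LYP-D3(BJ)/def2-SVP gave them, the barrier in electronic energy above the minimum at the reactant end of the path in the gas phase is 44.0 kcal/mol at B3LYP-D3(BJ)/def2-SVP, 44.8 kcal/mol at B3LYP/def2-SVP, 46.5 kcal/mol at M06-2X/def2-TZVP and 44.8 kcal/mol at ωB97M-V/def2-TZVP.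

That leaves the other end of the path. Where does the closed product stand against the open chain? At the geometry's own level the computed result is a reaction energy in electronic energy between the minima at the two ends of the path at B3LYP-D3(BJ)/def2-SVP in the gas phase that comes to 14.7 kcal/mol. Leaving out the dispersion term, we have a reaction energy in electronic energy between the minima at the two ends of the path at B3LYP/def2-SVP//B3LYP-D3(BJ)/def2-SVP in the gas phase that comes to 14.8 kcal/mol. The next single points yield a reaction energy in electronic energy between the minima at the two ends of the path at M06-2X/def2-TZVP//B3LYP-D3(BJ)/def2-SVP in the gas phase that comes to 13.0 kcal/mol. And as our final entry we write a reaction energy in electronic energy between the minima at the two ends of the path at ωB97M-V/def2-TZVP//B3LYP-D3(BJ)/def2-SVP in the gas phase that comes to 10.7 kcal/mol.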